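`[CH2:9]=[N+:7]=[N-:8].CO[C:3](C)=[CH2:5]`

Five atoms make up the ring in which the bonds change at the saddle point: C9, N7 and N8 from one molecule, C3 and C5 from the other. The three-atom partner is `C=[N+]=[N-]`, a methylene end joined to two nitrogens in a row. The two-atom partner is `[CH2:5]=[C:3](C)OC`, an alkene whose inner carbon C3 carries a methyl group and a methoxy group and whose outer carbon C5 is a plain methylene. With labels, the whole step is `[CH2:9]=[N+:7]=[N-:8].CO[C:3](C)=[CH2:5]>>CO[C@:3]1(C)[N:8]=[N:7][CH2:9][CH2:5]1`. The new bond C9-C5 forms between the two methylene carbons. The new bond N8-C3 forms at the carbon bearing the two groups. The bond C5-C3 drops to a single bond, and so does C9-N7. The product `CO[C@@:3]1(C)[CH2:5][CH2:9][N:7]=[N:8]1` keeps a double bond between the two nitrogens, and C3 has become a stereocentre.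

All structures of the step were optimised at B3LYP-D3(BJ)/def2-SVP, and every other level is a single point on those structures. For a chemist who wants to quote a barrier, two things are open. How high is the climb to this saddle point? By how much does the answer differ with the level that is named beside it?

A word on conventions comes before any energy: barriers are counted from the separated molecules; unless something else is named they are given in electronic energy, in the gas phase, at B3LYP-D3(BJ)/def2-SVP.

The dispersion term can be taken apart on its own: at B3LYP-D3(BJ)/def2-SVP, in electronic energy, the D3(BJ) dispersion term lowers the barrier, counted from the separated molecules, by 6.0 kcal/mol. Next, with the same functional and another basis set, going from B3LYP-D3(BJ)/def2-SVP to B3LYP-D3(BJ)/6-31G(d)//B3LYP-D3(BJ)/def2-SVP, in electronic energy in the gas phase, lowers the barrier, counted from the separated molecules, by 2.0 kcal/mol. For a different functional with its own basis set, going from B3LYP-D3(BJ)/def2-SVP to M06-2X/6-311+G(d,p)//B3LYP-D3(BJ)/def2-SVP, in electronic energy in the gas phase, raises the barrier, counted from the separated molecules, by 3.4 kcal/mol. Two levels of one family remain. For one of them, going from B3LYP-D3(BJ)/def2-SVP to ωB97X-D/def2-SVP//B3LYP-D3(BJ)/def2-SVP, in electronic energy in the gas phase, raises the barrier, counted from the separated molecules, by 3.6 kcal/mol. For its relative, going from B3LYP-D3(BJ)/def2-SVP to ωB97M-V/def2-TZVP//B3LYP-D3(BJ)/def2-SVP, in electronic energy in the gas phase, raises the barrier, counted from the separated molecules, by 4.7 kcal/mol.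

Now the barriers themselves. The geometry's own level yields a barrier of 19.0 kcal/mol in electronic energy above the separated molecules at B3LYP-D3(BJ)/def2-SVP in the gas phase. With the dispersion term left off, the calculation finds a barrier of 24.9 kcal/mol in electronic energy above the separated molecules at B3LYP/def2-SVP//B3LYP-D3(BJ)/def2-SVP in the gas phase. The other basis set brings a barrier of 16.9 kcal/mol in electronic energy above the separated molecules at B3LYP-D3(BJ)/6-31G(d)//B3LYP-D3(BJ)/def2-SVP in the gas phase. Then comes a barrier of 22.4 kcal/mol in electronic energy above the separated molecules at M06-2X/6-311+G(d,p)//B3LYP-D3(BJ)/def2-SVP in the gas phase. The pair of related levels starts with a barrier of 22.5 kcal/mol in electronic energy above the separated molecules at ωB97X-D/def2-SVP//B3LYP-D3(BJ)/def2-SVP in the gas phase. It closes with a barrier of 23.6 kcal/mol in electronic energy above the separated molecules at ωB97M-V/def2-TZVP//B3LYP-D3(BJ)/def2-SVP in the gas phase.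

What does ring closure return? The computed answer at the geometry's own level is a -30.1 kcal/mol reaction energy in electronic energy between the separate, relaxed molecules of the two sides at B3LYP-D3(BJ)/def2-SVP in the gas phase.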